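`Clc1ccc([N:2]=[N+:1]=[N-:6])cc1.C[Se][CH:3]=[CH2:7]`

Let us start with what stands on the board. On one side we have an azide chain, N2, N1 and N6: N2 carries the para-chlorophenyl ring and N6 is the terminal nitrogen. On the other side we have an alkene: C3 carries the methylseleno group and C7 is an unsubstituted methylene end. Written out, the step is `Clc1ccc([N:2]=[N+:1]=[N-:6])cc1.C[Se][CH:3]=[CH2:7]>>C[Se][C@H:3]1[N:6]=[N:1][N:2](c2ccc(Cl)cc2)[CH2:7]1`. As drawn, from left to right, this step is a 1,3-dipolar cycloaddition of an azide to an alkene.

We read the product off the drawing. N2-C7 forms and N6-C3 forms, so two new bonds close a five-membered ring of C3, N6, N1, N2 and C7. N2-N1 drops to a single bond, and C7-C3 drops to a single bond. The aryl ring stays on N2, and the selenium group stays on C3.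

The geometries come from B3LYP-D3(BJ)/def2-SVP: the saddle point and the minima on both sides are optimised there, and every other level is a single point on those geometries. At the saddle point, the reacting atoms form a ring of five atoms. How high does this saddle point stand at each level? How far does the number differ from one level to the next? And what does each level give for the product side?

The setting, unless another is named: electronic energy, B3LYP-D3(BJ)/def2-SVP, the gas phase, with a barrier measured from the separated molecules. For the saddle point itself, the calculation gives a barrier that comes to 15.0 kcal/mol in electronic energy above the separated molecules at B3LYP-D3(BJ)/def2-SVP in the gas phase. The first single point yields a barrier that comes to 21.7 kcal/mol in electronic energy above the separated molecules at B3LYP/def2-SVP//B3LYP-D3(BJ)/def2-SVP in the gas phase. The second single point brings a barrier that comes to 23.7 kcal/mol in electronic energy above the separated molecules at M06-2X/def2-TZVP//B3LYP-D3(BJ)/def2-SVP in the gas phase.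

Now we turn to the product side of the board. The level of the geometries has a reaction energy that comes to -28.9 kcal/mol in electronic energy between the separate, relaxed molecules of the two sides at B3LYP-D3(BJ)/def2-SVP in the gas phase. From the first single point we get a reaction energy that comes to -21.3 kcal/mol in electronic energy between the separate, relaxed molecules of the two sides at B3LYP/def2-SVP//B3LYP-D3(BJ)/def2-SVP in the gas phase. The second single point gives us a reaction energy that comes to -28.0 kcal/mol in electronic energy between the separate, relaxed molecules of the two sides at M06-2X/def2-TZVP//B3LYP-D3(BJ)/def2-SVP in the gas phase.

How large is each shift in the barrier, then, against the level of the geometries? We take the single points in the same order. At B3LYP-D3(BJ)/def2-SVP, in electronic energy, the D3(BJ) dispersion term lowers the barrier, counted from the separated molecules, by 6.7 kcal/mol. For the second single point, in electronic energy in the gas phase, the change from B3LYP-D3(BJ)/def2-SVP to M06-2X/def2-TZVP//B3LYP-D3(BJ)/def2-SVP raises the barrier, counted from the separated molecules, by 8.7 kcal/mol.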